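Which groups sit on the reacting atoms? The reaction as drawn is `C[B:3](C)[CH2:5]/[CH:9]=[CH:1]\Cc1ccccc1>>C[B:3](C)[C@H:1](Cc1ccccc1)[CH:9]=[CH2:5]`. On the left, boron B3 carries two methyl groups and is bonded to C5, a methylene carbon. C5 is joined to C9, and C9 is joined by a double bond to C1. C1 holds one hydrogen and a benzyl group. The double bond is drawn with C5 and the benzyl group on the same side. No atom carries a formal charge.

What differs on the right? Boron, still with its two methyl groups, stands on C1. C1 keeps its hydrogen and its benzyl group, and its remaining partner is C9. C9 is doubly bonded to C5, which has become a methylene end. C1 now bears four different groups, so it is a stereocentre, drawn as one configuration. The double bond on the right has no cis or trans geometry to draw.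

Which bonds must change? B3-C1 forms and B3-C5 breaks. C5-C9 rises to a double bond, and C9-C1 drops to a single bond. Boron thus passes from one end of the three-carbon chain C5, C9, C1 to the other end, and it has three carbon neighbours on both sides. Nothing enters or leaves, so the two structures are isomers. The methyl groups and the benzyl group stay attached as they are.

How high is the saddle point between these two isomers?

Each number in a solvent rests on single points at the gas-phase geometries, in electronic energy at B3LYP-D3(BJ)/def2-SVP, and is set against the gas phase; the barrier is counted from the minimum at the reactant end of the path; up to 0.5 kcal/mol counts as about the same.

The calculation gives this step a barrier of 16.9 kcal/mol in the gas phase.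

The conductor-like model lowers the barrier by 0.5 kcal/mol in acetonitrile and lowers it by 0.3 kcal/mol in toluene: both count as about the same as in the gas phase.

SMD lowers the barrier by 0.5 kcal/mol in acetonitrile and leaves it unchanged to the tenth of a kcal/mol in toluene: both count as about the same as in the gas phase.

Which of the two continuum models is used, the conductor-like one or SMD, moves the barrier by no more than 0.5 kcal/mol for either solvent.

The charges are IAO charges.

The labelled atoms as drawn are boron B3 and the chain carbons C5, C9 and C1: B3-C1 forms, B3-C5 breaks, C5-C9 rises to a double bond and C9-C1 drops to a single bond.

The labelled atoms bear 0.30 e less charge, whatever its sign, at the transition state than at the reactant end of the path.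

Of every 100 steps computed alike whose labelled atoms bear over 0.10 e less charge, signs aside, at the transition state, acetonitrile in the conductor-like model lowers the barrier in 31, leaves it about the same in 35 and raises it in 34: this step is one of the 35 with about the same barrier; in SMD acetonitrile leaves this step's barrier about the same.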